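`C[N:1]([C:6](C1CC1)=[O:2])[SiH:7](C)C>>C/[N:1]=[C:6](\C1CC1)[O:2][SiH:7](C)C`

`C[N:1]([CH:6]=[O:2])[SiH:7](C)C>>C/[N:1]=[CH:6]/[O:2][SiH:7](C)C`

The pair shown is made of two reactions of a single class: from left to right as drawn, a 1,3-shift of a silyl group from nitrogen to oxygen each time.

The same four labelled atoms, N1, C6, O2 and Si7, take part in both reactions, and in both the silicon atom Si7 carries two methyl groups and a hydrogen on each side. On the left-hand side of the cyclopropyl member stands a single molecule: N1 is bonded to Si7, to a methyl group and to C6, and C6 is double-bonded to O2 and bears a cyclopropyl group, a three-membered carbon ring joined to C6 through one of its carbons. The left-hand side of the hydrogen member has a hydrogen on C6 in place of that ring. Each right-hand side is again a single molecule, an isomer of its left-hand side. It has the new Si7-O2 bond, and the Si7-N1 bond is gone. N1-C6 rises to a double bond, and C6-O2 drops to a single bond. The one group that is changed from one member to the other is the group on C6. On both sides of each reaction it stands on C6, an atom whose bonds to N1 and O2 change, and next to N1 and O2, the two atoms between which Si7 changes place.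

A reaction energy is, for both members, the difference between the reactant and the product, each at its lowest located minimum, left-hand side subtracted from right-hand side; reactants and products keep the structures optimised at B3LYP-D3(BJ)/def2-SVP, where their harmonic frequencies are computed as well; two reaction energies within 1.0 kcal/mol of each other are too close to call; otherwise the more negative one is named as the lower; the four reaction energies are computed at B3LYP-D3(BJ)/def2-SVP for the gas phase; the conditions behind a free energy are an ideal gas at 1 atm for each molecule, and 298.15 K.

The cyclopropyl member's reaction energy in electronic energy amounts to 4.5 kcal/mol, the hydrogen member's to 4.7 kcal/mol; neither is named as the lower, since 0.2 kcal/mol is too close to call.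

In free energy the reaction energy of the cyclopropyl member is 3.2 kcal/mol and that of the hydrogen member 4.5 kcal/mol: a difference of 1.3 kcal/mol, and the cyclopropyl member lies lower.

The difference, the hydrogen member's reaction energy less the cyclopropyl member's, is what a formal exchange would cost or give: the hydrogen member's reaction forwards together with the cyclopropyl member's backwards.

From electronic energy to free energy, -1.3 kcal/mol is the shift of the cyclopropyl member's reaction energy and -0.2 kcal/mol that of the hydrogen member's: the difference goes from +0.2 kcal/mol to +1.3 kcal/mol, a change of 1.1 kcal/mol.

For 216 pairs from 160 reactions of the class, 0.5 kcal/mol is the median size of a difference's change, 0.9 kcal/mol that of a reaction energy's shift; in eight pairs out of ten the change is 1.0 kcal/mol or less; a lower member can be named in electronic energy in 95 pairs: in free energy the same member is lower in 66, the other in none, and the call is too close in 29; this pair was itself counted.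

For a pair of the class that was not counted, take the difference as it stands in electronic energy and use that value in free energy: eight pairs out of ten stay within 1.0 kcal/mol; in 66 of the 95 ranked pairs the lower member stays the same; single reaction energies are shifted more, but less than twice as much: 0.9 kcal/mol against 0.5 kcal/mol in the median; what is measured is the change of the kind of energy, not the error of the harmonic treatment.

Held against that rule, this pair's difference changes by 1.1 kcal/mol, outside the rule's 1.0 kcal/mol; the call is too close in electronic energy; in free energy the lower reaction energy belongs to the cyclopropyl member.

How often such an estimate holds was counted on some computed cases of the class; for further cases it may hold less often.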